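`C/[N+:1]([CH2-:7])=[CH:8]/C.C[C:5](C)=[CH:2]C(F)(F)F`

Let us begin at the board with what stays the same in both reactions. The dipole is one and the same molecule, `[CH2-:7]/[N+:1](C)=[CH:8]\C`, with a methyl group on N1 and a methyl group on C8. The alkene in both reactions carries two methyl groups on C5. Drawn out, the one reaction is `C/[N+:1]([CH2-:7])=[CH:8]/C.C[C:5](C)=[CH:2]C(F)(F)F>>C[N:1]1[CH2:7][C@H:2](C(F)(F)F)[C:5](C)(C)[C@@H:8]1C` and the other is `C/[N+:1]([CH2-:7])=[CH:8]/C.C[C:5](C)=[CH:2][N+](=O)[O-]>>C[N:1]1[CH2:7][C@H:2]([N+](=O)[O-])[C:5](C)(C)[C@@H:8]1C`. We read the same changes off both drawings: C8-C5 forms, C7-C2 forms, and a ring of five atoms closes through N1. In the same step C5-C2 drops to a single bond, and C8-N1 drops to a single bond.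

What we have changed is the one group on C2: a trifluoromethyl group in one member, a nitro group in the other. That group sits directly on a reacting atom: C2 takes up the bond to C7. What do we want to ask? How high is the barrier in each member? Which of the two new bonds responds to the swap, and how? What charge does C2 carry? Where does each step end?

Unless something else is named, an energy here is an electronic energy at ωB97M-V/def2-TZVP on geometries from B3LYP-D3(BJ)/def2-SVP in the gas phase and a barrier is counted from the separated molecules. The members are compared by their exo transition states, and the endo ones are left out. Across the pair, from the trifluoromethyl member to the nitro member the barrier in electronic energy above the separated molecules at ωB97M-V/def2-TZVP//B3LYP-D3(BJ)/def2-SVP in the gas phase goes down by 3.2 kcal/mol, from 0.9 kcal/mol to -2.3 kcal/mol. The calculation behind the geometries has its own pair of barriers: the barrier in electronic energy above the separated molecules at B3LYP-D3(BJ)/def2-SVP in the gas phase for the trifluoromethyl member, -4.2 kcal/mol, is higher than that for the nitro member, -7.3 kcal/mol.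

Now we stand at each transition state in turn, and we agree on terms: by bond order is meant the Wiberg bond order in the IAO basis, by charge the IAO charge, at B3LYP-D3(BJ)/def2-SVP. The transition state is early in both members. The group sits on C2, and C2 is an end of C7-C2. We begin with that bond. How long is it at the two saddle points? C7-C2 at the transition state of the nitro member, 2.65 Å, is longer than that bond at the transition state of the trifluoromethyl member, 2.51 Å. And the other new bond, C8-C5? C8-C5 at the transition state of the nitro member, 2.42 Å, is shorter than that bond at the transition state of the trifluoromethyl member, 2.47 Å.

Now we set the two bonds side by side inside each member. In the trifluoromethyl member, C7-C2 at the transition state of the trifluoromethyl member, 2.51 Å, is longer than C8-C5, 2.47 Å, and C8-C5 and C7-C2 are about equally far along at the transition state of the trifluoromethyl member. In the nitro member, C7-C2 at the transition state of the nitro member, 2.65 Å, is longer than C8-C5, 2.42 Å.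

We go back to the carbon that holds the group. What charge does C2 carry in each case? The charge on C2 at the transition state of the nitro member, -0.17 e, is more positive than that at the transition state of the trifluoromethyl member, -0.26 e. For the other three carbons of the new ring, the two members are about the same in the charge on C8, the charge on C7 and the charge on C5, all at the transition state.

Where does each step end? The products are `C[C@@H]1N(C)C[C@H](C(F)(F)F)C1(C)C` and `C[C@@H]1N(C)C[C@H]([N+](=O)[O-])C1(C)C`, and the reaction energy in electronic energy between the separate, relaxed molecules of the two sides at ωB97M-V/def2-TZVP//B3LYP-D3(BJ)/def2-SVP in the gas phase for the trifluoromethyl member, -71.3 kcal/mol, and that for the nitro member, -72.1 kcal/mol, are about the same.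

Does the barrier go along with the C7-C2 distance at the transition state?

In this pair the lower barrier in electronic energy above the separated molecules at ωB97M-V/def2-TZVP//B3LYP-D3(BJ)/def2-SVP in the gas phase goes with the longer C7-C2 distance at the transition state.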